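The diene `CC(=O)O/[CH:2]=[CH:4]/[CH:6]=[CH2:5]` has two unlike ends. C2 carries the oxygen of the acetate group and one hydrogen, whereas C5 is a bare methylene end. The partner `c1ccc([CH:8]=[S:3])cc1` holds a carbon-sulfur double bond, C8-S3, with the phenyl group and one hydrogen on C8. S3 carries no substituent at all.

C8-S3 can lie across the ends of the diene in two orientations, and each orientation goes by two names. In `CC(=O)O/[CH:2]=[CH:4]/[CH:6]=[CH2:5].c1ccc([CH:8]=[S:3])cc1>>CC(=O)O[C@@H:2]1[CH:4]=[CH:6][CH2:5][C@H:8](c2ccccc2)[S:3]1`, the endo sulfur at more-substituted end path, C2-S3 and C5-C8 form. The exo sulfur at more-substituted end path forms those two bonds as well and ends in `CC(=O)O[C@@H:2]1[CH:4]=[CH:6][CH2:5][C@@H:8](c2ccccc2)[S:3]1`, drawn with the opposite configuration at C8. In `CC(=O)O/[CH:2]=[CH:4]/[CH:6]=[CH2:5].c1ccc([CH:8]=[S:3])cc1>>CC(=O)O[C@H:2]1[CH:4]=[CH:6][CH2:5][S:3][C@H:8]1c1ccccc1`, the endo sulfur at less-substituted end path, C5-S3 and C2-C8 form. The exo sulfur at less-substituted end path forms those two bonds as well and ends in `CC(=O)O[C@@H:2]1[CH:4]=[CH:6][CH2:5][S:3][C@H:8]1c1ccccc1`, drawn with the opposite configuration at C2. Every product is a ring of six atoms closed through sulfur. In every one, C4-C6 rises to a double bond, while C8-S3, C2-C4 and C5-C6 each drop to a single bond. At each transition state the reacting atoms form a ring of six atoms.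

How far has each new bond come at its transition state? How high does each barrier stand? Where sulfur bonds to C5, which of the two names, endo or exo, has the lower barrier?

The progress of a bond is read from its computed bond order, and bond orders are Wiberg bond orders in the IAO basis and charges are IAO charges, at B3LYP-D3(BJ)/def2-SVP. Sulfur bonding to C2 gives two transition states to inspect. C5-C8 stands at 38% of its change in bond order at the transition state of the endo sulfur at more-substituted end path, and C2-S3 stands at 30% of its change in bond order. For the exo partner, C5-C8 stands at 36% of its change in bond order at the transition state of the exo sulfur at more-substituted end path, while C2-S3 stands at 39% of its change in bond order. Sulfur bonding to C5 gives the other two. Here C2-C8 stands at 24% of its change in bond order at the transition state of the endo sulfur at less-substituted end path, and C5-S3 stands at 48% of its change in bond order. In the exo case, C2-C8 stands at 27% of its change in bond order at the transition state of the exo sulfur at less-substituted end path, while C5-S3 stands at 45% of its change in bond order.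

Now the heights. Unless something else is named, an energy here is an electronic energy at ωB97M-V/def2-TZVP on geometries from B3LYP-D3(BJ)/def2-SVP in the gas phase and a barrier is counted from the separated molecules. In the calculation, in rising order of the barrier in electronic energy above the separated molecules at ωB97M-V/def2-TZVP//B3LYP-D3(BJ)/def2-SVP in the gas phase: the endo sulfur at less-substituted end path, 6.6 kcal/mol; the exo sulfur at less-substituted end path, 8.3 kcal/mol, and the exo sulfur at more-substituted end path, 8.8 kcal/mol, and the endo sulfur at more-substituted end path, 9.1 kcal/mol, about the same. For the two paths that join sulfur to C5, the barrier in electronic energy above the separated molecules at ωB97M-V/def2-TZVP//B3LYP-D3(BJ)/def2-SVP in the gas phase of the endo sulfur at less-substituted end path lies 1.7 kcal/mol below that of the exo sulfur at less-substituted end path. The endo sulfur at less-substituted end path is favoured over the exo sulfur at less-substituted end path, of the paths computed. Across to the paths that join sulfur to C2, the barrier in electronic energy above the separated molecules at ωB97M-V/def2-TZVP//B3LYP-D3(BJ)/def2-SVP in the gas phase of the endo sulfur at less-substituted end path lies 2.2 kcal/mol below that of the exo sulfur at more-substituted end path. For the endo member of that pair, the barrier in electronic energy above the separated molecules at ωB97M-V/def2-TZVP//B3LYP-D3(BJ)/def2-SVP in the gas phase of the endo sulfur at less-substituted end path lies 2.5 kcal/mol below that of the endo sulfur at more-substituted end path. On the product side, in rising order of the reaction energy in electronic energy between the separate, relaxed molecules of the two sides at ωB97M-V/def2-TZVP//B3LYP-D3(BJ)/def2-SVP in the gas phase: the exo sulfur at less-substituted end path, -40.3 kcal/mol, and the exo sulfur at more-substituted end path, -39.8 kcal/mol, and the endo sulfur at less-substituted end path, -39.7 kcal/mol, about the same; the endo sulfur at more-substituted end path, -37.5 kcal/mol.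

Where do the four transition states stand on their paths? The transition state is early in all four paths. The balance between the two new bonds is a separate question. At the transition state of the endo sulfur at less-substituted end path, C2-C8 is less advanced than C5-S3, and at the transition state of the exo sulfur at less-substituted end path, C2-C8 is less advanced than C5-S3. By contrast, at the transition state of the exo sulfur at more-substituted end path, C2-S3 and C5-C8 are about equally far along.

What do the atoms of the carbon-sulfur double bond carry at these saddle points? Turning to the atoms from `[S:3]=[CH:8]c1ccccc1`, in rising order of the charge on C8 at the transition state: the endo sulfur at less-substituted end path, -0.27 e, and the exo sulfur at less-substituted end path, -0.27 e, about the same; the exo sulfur at more-substituted end path, -0.23 e; the endo sulfur at more-substituted end path, -0.20 e. For its other atom, in rising order of the charge on S3 at the transition state: the endo sulfur at more-substituted end path, -0.12 e; the exo sulfur at more-substituted end path, -0.05 e; the exo sulfur at less-substituted end path, 0.00 e; the endo sulfur at less-substituted end path, 0.03 e.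

A second set of barrier values comes with the geometries themselves. The paths that join sulfur to C5 show a barrier on the endo sulfur at less-substituted end path of 0.1 kcal/mol in electronic energy above the separated molecules at B3LYP-D3(BJ)/def2-SVP in the gas phase and a barrier on the exo sulfur at less-substituted end path of 2.3 kcal/mol in electronic energy above the separated molecules at B3LYP-D3(BJ)/def2-SVP in the gas phase. The paths that join sulfur to C2 show a barrier on the exo sulfur at more-substituted end path of 3.3 kcal/mol in electronic energy above the separated molecules at B3LYP-D3(BJ)/def2-SVP in the gas phase and a barrier on the endo sulfur at more-substituted end path of 3.6 kcal/mol in electronic energy above the separated molecules at B3LYP-D3(BJ)/def2-SVP in the gas phase.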